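`[H]/N=C\[C:8]([C:6]#N)(/[CH:7]=[N:9]/[H])[NH2:4]`

A ring of six atoms at the saddle point, made up of C8, C6, C7, N9, H4 and N4, holds every bond that changes in the step `[H]/N=C\[C:8]([C:6]#N)(/[CH:7]=[N:9]/[H])[NH2:4]>>[H]/N=C\[C:8]([CH:7]([C:6]#N)[NH2:9])=[N:4]/[H]`. The steps classed with this one are steps that start from one molecule, taken from two public data sets and computed anew; they share one pattern of bonds with it: a carbon-carbon bond forms, a hydrogen-nitrogen bond forms, a carbon-carbon bond breaks, a hydrogen-nitrogen bond breaks, a carbon-nitrogen single bond becomes a double bond and a carbon-nitrogen double bond becomes a single bond. Membership goes by the changing bonds and by which of them share an atom, not by what else the molecule bears; the largest member has 10 non-hydrogen atoms.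

Reactant and product are neutral isomers, each a single open-chain molecule. The reactant `[H]/N=C\[C:8]([NH2:4])([C:6]#N)/[CH:7]=[N:9]/[H]` is built around C8, a carbon with four non-hydrogen neighbours and no hydrogen of its own. These neighbours are N4 of an amino group, C6 of a cyano group, the imine carbon C7 and a second imine carbon that stands outside the ring of reacting atoms. C7 bears one hydrogen and is doubly bonded to N9, which also bears one hydrogen. N4 carries two hydrogens, of which H4 is the reacting one. The cyano carbon C6 changes partner: C8-C6 breaks and C7-C6 forms. H4 changes partner too: N4-H4 breaks and N9-H4 forms. C8-N4 rises to a double bond, and C7-N9 drops to a single bond. In the product `[H]/N=C\[C:8](=[N:4]/[H])[CH:7]([NH2:9])[C:6]#N`, C8 is an imine carbon whose nitrogen N4 bears one hydrogen, and C7 is a saturated carbon bearing one hydrogen, the cyano group and an amino group through N9, which now holds the former H4 and one further hydrogen.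

The two barriers are taken from the minimum at the reactant end of the path; one level serves throughout, B3LYP-D3(BJ)/def2-SVP, for geometries and harmonic frequencies too; free energies are for an ideal gas at 1 atm, 298.15 K; in this class one molecule passes through the saddle point. A Gibbs free energy of activation adds to the electronic barrier the changes in zero-point energy, thermal enthalpy and, times minus the temperature, entropy. The electronic barrier of this step, 50.6 kcal/mol, becomes 48.0 kcal/mol in free energy: the correction amounts to -2.6 kcal/mol. Four in five of 39 counted steps of the class show a correction from -4.5 kcal/mol to -2.0 kcal/mol, median -3.1 kcal/mol; this step's correction lies inside that range. With 3.1 kcal/mol taken off, the electronic barrier met the barrier in free energy within 1.4 kcal/mol in at least four of five counted steps; the same serves for a further step of the class. Applied here the rule yields 47.5 kcal/mol, the calculation 48.0 kcal/mol; that leaves 0.5 kcal/mol, which is inside the margin.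

How often such an estimate holds was counted on some computed cases of the class; for further cases it may hold less often.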